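A: Start at the reactant end, with every bond still as drawn. The molecule is `C=[C:6](C)[N+:9](/C([O-])=[N:3]/N)=[CH2:4]`. N9 carries the formal positive charge and holds three carbon neighbours: the methylene carbon C4 by a double bond, the isopropenyl carbon C6 by a single bond, and the central carbon that bears the negatively charged oxygen.

B: And N3?

A: N3 is doubly bonded to that same central carbon and carries the amino group. N3 and N9 are thus both attached to one carbon atom.

B: What does the product look like?

A: It is `C=[C:6](C)[N:3](N)C(=O)[N:9]=[CH2:4]`. The isopropenyl group now stands on N3. The central carbon has become a carbonyl carbon, and N9 keeps only C4 and the carbonyl carbon, with no formal charges left.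

B: Then the list of changes is short. N3-C6 forms and C6-N9 breaks, while the central carbon's bond to N3 becomes single and its bond to oxygen becomes double. C6 moves from one nitrogen to the other across the central carbon.

A: Yes, and that leaves three questions. How high does the energy go? Where on the path does the transition state lie? And how do the two bonds at C6 stand as the carbon passes across?

B: Fix the conventions, then.

A: For the energies, barriers are counted from the minimum at the reactant end of the path; unless something else is named they are given in electronic energy, in the gas phase, at B3LYP-D3(BJ)/def2-SVP. For the bonds, by bond order is meant the Wiberg bond order in the IAO basis, by charge the IAO charge.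

B: Begin where the stretch of bond change opens. I want the two distances at C6 there.

A: In the calculation, at 2% of the stretch of the path in which the bonds change the electronic energy at B3LYP-D3(BJ)/def2-SVP in the gas phase is 19.1 kcal/mol above the minimum at the reactant end of the path, with N3-C6 at 2.23 Å (bond order 0.08), C6-N9 at 1.48 Å (0.93).

B: Next the top of the path. What do the two contacts of C6 look like there?

A: The computed path says that at 39% of that stretch the energy is 36.1 kcal/mol, with N3-C6 at 1.83 Å (bond order 0.49), C6-N9 at 1.68 Å (0.64).

B: Is that point the saddle itself?

A: Yes: the transition state comes at 39% of the stretch of the path in which the bonds change. And judged by how far the bond changes have come, the transition state is central.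

B: Now the barrier as such.

A: The climb comes out as a barrier of 36.1 kcal/mol in electronic energy above the minimum at the reactant end of the path at B3LYP-D3(BJ)/def2-SVP in the gas phase. Single points on the same geometries give a barrier of 36.4 kcal/mol in electronic energy above the minimum at the reactant end of the path at ωB97M-V/def2-TZVP//B3LYP-D3(BJ)/def2-SVP in the gas phase.

B: How does each bond at C6 progress through the stretch?

A: For the forming bond, N3-C6 is half changed at 40% of the stretch of the path in which the bonds change. For the breaking one, C6-N9 is half changed at 48% of that stretch.

B: Any stop on the way, any second hump?

A: As to the shape, the path has a single stage.

B: Then look at the far end. Where has C6 arrived, and where is the energy?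

A: There, at 99% of the stretch of the path in which the bonds change the electronic energy at B3LYP-D3(BJ)/def2-SVP in the gas phase is 7.0 kcal/mol below the minimum at the reactant end of the path, with N3-C6 at 1.47 Å (bond order 0.95), C6-N9 at 2.32 Å (0.04).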